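Read as drawn, `CN(C)C(=O)[CH:1]=[N+:6]=[N-:5].c1coc(C[C:3]#[CH:7])n1>>CN(C)C(=O)[C@@H:1]1[N:6]=[N:5][C:3](Cc2ncco2)=[CH:7]1` puts a dimethylamide carbonyl group on the diazo carbon C1 of `CN(C)C(=O)[CH:1]=[N+:6]=[N-:5]`. The alkyne `[CH:7]#[C:3]Cc1ncco1` has a hydrogen on its terminal carbon C7 and a methylene group on C3, and that methylene carries the oxazol-2-yl ring. C1-C7 and N5-C3 form, and C1, N6, N5, C3 and C7 close a ring of five atoms. The second reaction keeps the same diazo partner and replaces the ring on the methylene by a methoxycarbonyloxy group, giving the alkyne `[CH:7]#[C:3]COC(=O)OC`. The change lies on the methylene carbon attached to C3, an atom that itself gains or loses no bond.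

From these structures the forecaster reasoned that the methylene spacer would keep both groups out of conjugation with the triple bond. The forecaster expected only a weak inductive pull through the methylene, of a similar degree in each member. The forecaster thought that the flat oxazole ring might fold back over the amide and gain some noncovalent contact, and that the methoxycarbonyloxy chain would gain less of it. The forecaster concluded that the two barriers would be effectively the same, with a small gap in favour of the oxazol-2-yl member.

Unless something else is named, barriers are counted from the separated molecules and given in electronic energy, in the gas phase, at ωB97M-V/def2-TZVP//B3LYP-D3(BJ)/def2-SVP. The blind forecast that the two barriers would come out about the same does not hold: the barrier in electronic energy above the separated molecules at ωB97M-V/def2-TZVP//B3LYP-D3(BJ)/def2-SVP in the gas phase for the methoxycarbonyloxy member, 17.1 kcal/mol, is lower than that for the oxazol-2-yl member, 18.5 kcal/mol. As for the size of the difference, the blind forecast of 0.6 kcal/mol for the gap between the two barriers in electronic energy above the separated molecules at ωB97M-V/def2-TZVP//B3LYP-D3(BJ)/def2-SVP in the gas phase came out 0.8 kcal/mol too small. Between the two members, the barrier in electronic energy above the separated molecules at ωB97M-V/def2-TZVP//B3LYP-D3(BJ)/def2-SVP in the gas phase of the oxazol-2-yl member lies 1.4 kcal/mol above that of the methoxycarbonyloxy member.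

Each member's transition state can now be read bond by bond. Charges are IAO charges and bond orders are Wiberg bond orders in the IAO basis, at B3LYP-D3(BJ)/def2-SVP. The varied group hangs on the methylene beside C3. N5-C3 is the bond to ask about now. In the optimised structures, N5-C3 at the transition state of the oxazol-2-yl member, 2.29 Å, is shorter than that bond at the transition state of the methoxycarbonyloxy member, 2.36 Å. C1-C7 is the other bond that forms, and the charges on the reacting atoms belong beside it. The two members are about the same in the C1-C7 distance, the charge on C1, the charge on N5 and the charge on C7, all at the transition state. The atom bearing the methylene appears in the calculation as C3 with a charge of -0.06 e at the transition state of the oxazol-2-yl member, beside C3 with a charge of -0.08 e at the transition state of the methoxycarbonyloxy member. On the position of the saddle point along the path, the transition state is early in both members. The step ends in `CN(C)C(=O)[C@H]1C=C(Cc2ncco2)N=N1` and `COC(=O)OCC1=C[C@@H](C(=O)N(C)C)N=N1`, the ring products of the two reactions. For these two ends, the reaction energy in electronic energy between the separate, relaxed molecules of the two sides at ωB97M-V/def2-TZVP//B3LYP-D3(BJ)/def2-SVP in the gas phase for the methoxycarbonyloxy member, -52.9 kcal/mol, and that for the oxazol-2-yl member, -52.7 kcal/mol, are about the same.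

And how does the barrier go with the N5-C3 distance at the transition state?

In this pair the lower barrier in electronic energy above the separated molecules at ωB97M-V/def2-TZVP//B3LYP-D3(BJ)/def2-SVP in the gas phase goes with the longer N5-C3 distance at the transition state.

The geometry's own level comes last. The barrier in electronic energy above the separated molecules at B3LYP-D3(BJ)/def2-SVP in the gas phase for the methoxycarbonyloxy member, 11.9 kcal/mol, and that for the oxazol-2-yl member, 12.3 kcal/mol, are about the same.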